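Two bonds have to break in `CN(C)C(=O)[C@@:7]12O[C@@H:1]([CH:5]=[CH:3]1)[C:6](C(F)(F)F)=[C:8]2C(F)(F)F>>CN(C)C(=O)[c:7]1o[cH:1][c:6](C(F)(F)F)[c:8]1C(F)(F)F.[CH:3]#[CH:5]`: C7-C3 and C1-C5. No atoms that start apart end up joined, so this step has no new link between separate atoms to make. Those two breaks free the two-carbon bridge of C3 and C5, which leaves as the alkyne `[CH:3]#[CH:5]`, and C5-C3 goes from a double bond to a triple bond. The oxygen stays bonded to C7 and C1 and ends up in the five-membered ring of `CN(C)C(=O)[c:7]1o[cH:1][c:6](C(F)(F)F)[c:8]1C(F)(F)F`. In that ring C8-C6 drops to a single bond, and C7-C8 and C6-C1 each rise to a double bond. C7 carries the dimethylamide group, while C6 and C8 each carry a trifluoromethyl group.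

As drawn, from left to right, this step is a retro-Diels-Alder loss of an alkyne from a 7-oxanorbornadiene to a furan.

As a synthetic chemist I want plain answers to three questions. How high is the barrier? What is the reaction energy? How much do those two numbers shift from one level to another? The saddle point and the minima on both sides were optimised at B3LYP-D3(BJ)/def2-SVP, and every other level here is a single point on those geometries. Unless something else is named, an energy here is an electronic energy at B3LYP-D3(BJ)/def2-SVP in the gas phase, and a barrier is counted from the reactant at its lowest located minimum.

Start with the level of the geometry itself. The calculation gives a barrier of 36.6 kcal/mol in electronic energy above the reactant at its lowest located minimum at B3LYP-D3(BJ)/def2-SVP in the gas phase. The step as drawn comes with a reaction energy of 17.9 kcal/mol in electronic energy between the separate, relaxed molecules of the two sides at B3LYP-D3(BJ)/def2-SVP in the gas phase.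

What happens with another basis set? Next comes the same functional with a different basis set. The saddle point now stands at a barrier of 38.2 kcal/mol in electronic energy above the reactant at its lowest located minimum at B3LYP-D3(BJ)/6-31G(d)//B3LYP-D3(BJ)/def2-SVP in the gas phase. Going from B3LYP-D3(BJ)/def2-SVP to B3LYP-D3(BJ)/6-31G(d)//B3LYP-D3(BJ)/def2-SVP, in electronic energy in the gas phase, raises the barrier, counted from the reactant at its lowest located minimum, by 1.6 kcal/mol. For the whole step, the single points give a reaction energy of 20.2 kcal/mol in electronic energy between the separate, relaxed molecules of the two sides at B3LYP-D3(BJ)/6-31G(d)//B3LYP-D3(BJ)/def2-SVP in the gas phase.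

The last level keeps that basis set and has the dispersion term left off. What are the two numbers there? The saddle point comes out at a barrier of 37.7 kcal/mol in electronic energy above the reactant at its lowest located minimum at B3LYP/6-31G(d)//B3LYP-D3(BJ)/def2-SVP in the gas phase. Going from B3LYP-D3(BJ)/def2-SVP to B3LYP/6-31G(d)//B3LYP-D3(BJ)/def2-SVP, in electronic energy in the gas phase, raises the barrier, counted from the reactant at its lowest located minimum, by 1.1 kcal/mol. The whole step comes with a reaction energy of 12.3 kcal/mol in electronic energy between the separate, relaxed molecules of the two sides at B3LYP/6-31G(d)//B3LYP-D3(BJ)/def2-SVP in the gas phase.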